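`COC(OC)[C:10](=[O:6])[CH:1]=[C:9]=[O:2].[CH2:7]=[O:4]>>COC(OC)[C:10]1=[CH:1][C:9](=[O:2])[O:4][CH2:7][O:6]1`

`COC(OC)[C:10](=[O:6])[CH:1]=[C:9]=[O:2].C[CH:7]=[O:4]>>COC(OC)[C:10]1=[CH:1][C:9](=[O:2])[O:4][C@@H:7](C)[O:6]1`

The pair shown is made of two reactions of a single class: from left to right as drawn, a [4+2] cycloaddition of an alpha-oxoketene with a carbonyl compound to a 1,3-dioxin-4-one each time.

One group on C7 is the single change: the hydrogen member has a hydrogen there, the methyl member a methyl group. The left-hand side of each reaction holds two molecules. One, in both members, is the alpha-oxoketene: a dimethoxymethyl group stands on the ketone carbon C10, which is double-bonded to O6 and singly bonded to C1, and C1 is double-bonded to C9, which is double-bonded to O2. The other is the carbonyl compound, with C7 double-bonded to O4. The right-hand side of each reaction holds one molecule, built on a six-membered ring. Going round that ring, the atoms are C10, C1, C9, O4, C7 and O6. Two bonds are new: O6-C7 and C9-O4. C7-O4 drops to a single bond, as do O6-C10 and C1-C9, and C10-C1 rises to a double bond. The changed group stands directly on C7 on both sides, an atom whose bonds change: on the left-hand side on the carbonyl carbon, on the right-hand side on the ring carbon between O4 and O6.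

Two reaction energies within 1.0 kcal/mol of each other are too close to call; otherwise the more negative one is named as the lower; a reaction energy is, for both members, the difference between the separate, relaxed molecules of the two sides, left-hand side subtracted from right-hand side; at neither level is a structure relaxed again: reactants and products stand as optimised at B3LYP-D3(BJ)/def2-SVP; the reaction energies compared are electronic ones, for the gas phase.

The reaction energies at B3LYP-D3(BJ)/def2-SVP are -33.4 kcal/mol (the hydrogen member) and -29.4 kcal/mol (the methyl member); the hydrogen member's reaction energy is the lower of the two, by 4.0 kcal/mol.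

At B3LYP-D3(BJ)/def2-TZVP the hydrogen member shows a reaction energy of -27.6 kcal/mol, the methyl member one of -23.5 kcal/mol: a difference of 4.1 kcal/mol, and the hydrogen member lies lower.

The difference, the methyl member's reaction energy less the hydrogen member's, is itself a reaction energy: that of a formal exchange, the methyl member's reaction run forwards and the hydrogen member's run backwards.

From B3LYP-D3(BJ)/def2-SVP to B3LYP-D3(BJ)/def2-TZVP, +5.8 kcal/mol is the shift of the hydrogen member's reaction energy and +5.9 kcal/mol that of the methyl member's: the difference goes from +4.0 kcal/mol to +4.1 kcal/mol, a change of 0.1 kcal/mol.

In this class, where 824 pairs of 468 reactions are counted, this change of level shifts a reaction energy by 7.5 kcal/mol and the difference within a pair by 0.5 kcal/mol, median sizes; in eight pairs out of ten the difference changes by at most 1.0 kcal/mol; 551 pairs can be ranked at B3LYP-D3(BJ)/def2-SVP, and at B3LYP-D3(BJ)/def2-TZVP the ranking is unchanged in 502, reversed in none and lost, as too close, in 49; this pair is part of that count.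

Given a further pair from this class, take the difference at B3LYP-D3(BJ)/def2-TZVP to be its value at B3LYP-D3(BJ)/def2-SVP: within 1.0 kcal/mol of that value eight times out of ten; the lower member stays the lower in 502 of 551 pairs that can be ranked; for a single reaction energy the median shift is 7.5 kcal/mol, two times the difference's 0.5 kcal/mol or more; whether either level is right in itself, these counts do not say.

This pair's own difference changes by 0.1 kcal/mol between the two settings, within the rule's 1.0 kcal/mol; the ranking is the same both times: the hydrogen member lies lower at B3LYP-D3(BJ)/def2-SVP and at B3LYP-D3(BJ)/def2-TZVP.

How often such an estimate holds was counted on some computed cases of the class; for further cases it may hold less often.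

The reaction energies are better taken from ωB97M-V/def2-TZVP, which on the same geometries gives -33.9 kcal/mol for the hydrogen member and -30.4 kcal/mol for the methyl member.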